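The phenyl member is `[F:6][C:4][F:1].CC(C)(c1ccccc1)[C:9]#[CH:3]>>CC(C)(c1ccccc1)[C:9]1=[CH:3][C:4]1([F:6])[F:1]`, and the methoxy member is `[F:6][C:4][F:1].COC(C)(C)[C:9]#[CH:3]>>COC(C)(C)[C:9]1=[CH:3][C:4]1([F:6])[F:1]`. Each of the two reactions drawn here, read from left to right, is an addition of a singlet carbene to an alkyne (a cyclopropene forms). The single change between the two structures lies in one group of the alkyne: the phenyl member carries a phenyl ring where the methoxy member carries a methoxy group. In each member this group sits on a saturated carbon that also bears two methyl groups and is bonded to C9. The changed group is therefore next to a reacting atom: it is attached to the carbon adjacent to C9, and to none of the atoms that gain a bond. The carbene in both members is difluorocarbene, in which the divalent carbon C4 bears F1 and F6. The alkyne is terminal: C3 carries a hydrogen atom, and C9 carries the saturated carbon. In both reactions two bonds form, C4-C3 and C4-C9, and no bond breaks as drawn. C3-C9, a triple bond in the alkyne, is a double bond in the product. The atoms C3, C4 and C9 make up the new ring, with F1 and F6 on C4. The products are two cyclopropenes that carry the phenyl ring and the methoxy group, respectively, on the saturated carbon bonded to C9. Two barriers that lie 1.0 kcal/mol or less apart count as too close to call; the barriers are given at B3LYP-D3(BJ)/def2-SVP, in the gas phase, all of them; the geometries come from B3LYP-D3(BJ)/def2-SVP for both kinds of energy, the harmonic frequencies from the same level; the zero of both barriers is the separated molecules; 298.15 K and 1 atm, ideal gas, are the conditions of the free energies; the free energy, unlike the electronic energy, counts that two separate molecules give up free motion to reach one saddle point. In electronic energy the barrier is 5.7 kcal/mol for the phenyl member and 4.9 kcal/mol for the methoxy member: 0.8 kcal/mol apart, and so too close to call. In free energy, the phenyl member has a barrier of 17.4 kcal/mol and the methoxy member one of 16.3 kcal/mol: the two lie 1.1 kcal/mol apart, and the methoxy member has the lower barrier. Going from electronic energy to free energy, the barrier of the phenyl member moves by +11.7 kcal/mol, that of the methoxy member by +11.4 kcal/mol; the gap, the methoxy member's barrier less the phenyl member's, goes from -0.8 kcal/mol to -1.1 kcal/mol: a move of 0.3 kcal/mol. Over 84 counted pairs, made of 41 reactions of this class, the sizes of the moves have these medians: 11.8 kcal/mol for a barrier, 0.2 kcal/mol for a gap; for eight of ten gaps the move is 0.5 kcal/mol or less; of the 36 pairs whose gap is called in electronic energy, the order in free energy is the same in 33, the reverse in none and too close to call in 3; this pair is among those counted. If a further pair of this class is in question, the gap in electronic energy carries over to free energy as it is, within 0.5 kcal/mol in eight cases of ten; against a gap's 0.2 kcal/mol, a barrier's own median move is 11.8 kcal/mol: twice as much or more; how true the harmonic treatment is lies outside these numbers. For this pair the gap's move is 0.3 kcal/mol: within the 0.5 kcal/mol that covers eight cases of ten; the order of the two is too close to call in electronic energy and called in free energy, with the methoxy member the lower.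

How often such an estimate holds was counted on some computed cases of the class; for further cases it may hold less often.

The electronic barriers are better taken from ωB97M-V/def2-TZVP, which on the same geometries gives 12.2 kcal/mol for the phenyl member and 12.0 kcal/mol for the methoxy member.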